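`c12OC[C@@H]3[C@](c1ccc(O)c2)(Oc1c3[c:4]c(OC[CH:7]=[CH2:9])c(c1)OC)C`

C9-C4 has to be made, no bond has to be broken, and C9-C7 becomes a single bond: `c12OC[C@@H]3[C@](c1ccc(O)c2)(Oc1c3[c:4]c(OC[CH:7]=[CH2:9])c(c1)OC)C>>COc1c2[c:4](c3c(c1)O[C@@]1(C)c4ccc(O)cc4OC[C@H]13)[CH2:9][CH:7]CO2`. The step is a closure of a six-membered ring by an aryl radical at an allyl group. What has to be known about the atoms that meet? C4 is the ring carbon that carries the radical. It stands between the ring carbon that bears the allyl ether oxygen and the ring carbon that bears the methine of the fused ring system. A methoxy group stands on the next ring carbon beyond the ether oxygen. C9 is the terminal methylene of the allyl group, and C7 is its inner carbon, joined to the methylene next to oxygen. In the product, C7 bears the radical.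

Two things cannot be read off the drawing. How close are C9 and C4 at the saddle, and how far has the double bond stretched there? The computed structure has C9-C4 at 2.34 Å in the transition state and C9-C7 at 1.34 Å in the transition state. A length alone settles nothing. What does the double bond measure in the reactant? That reference is C9-C7 at 1.32 Å at the reactant end of the path. And what do the two bonds measure once the ring has closed? The computation yields C9-C4 measuring 1.51 Å in the path's last minimum and C9-C7 at 1.48 Å at the path's product end.

How high is the climb, and where does the step finish? For the energies, gas-phase free energy (Grimme's treatment of low modes, at 298 K and 1 atm) is meant, measured from the path's first minimum. The energies and coordinates rest on OrbMol v2, which is a neural network potential. The step faces a 6.7 kcal/mol barrier. It comes out with a reaction energy of -37.3 kcal/mol, from start to end of the path. The path was traced from a single initial conformer. The potential was built to copy ωB97M-V in def2-TZVPD.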